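`Br[C:5]#[N+:1][O-:4].N#CC[N:2]=[CH2:8]>>N#CC[N:2]1[C:5](Br)=[N:1][O:4][CH2:8]1`

`[CH:5]#[N+:1][O-:4].N#CC[N:2]=[CH2:8]>>N#CC[N:2]1[CH:5]=[N:1][O:4][CH2:8]1`

The two reactions shown share their class: either one, taken from left to right as drawn, is a 1,3-dipolar cycloaddition of a nitrile oxide to an imine.

One group separates the two reactions: the bromo member carries a bromine atom on C5 where the hydrogen member carries a hydrogen atom. On the left-hand side of each stand two molecules, a nitrile oxide with the chain C5, N1, O4 and an imine with the double bond N2-C8, its N2 bearing a cyanomethyl group. On the right-hand side stands one molecule, with a ring of five atoms running N2, C5, N1, O4, C8. The right-hand side has two bonds that the left-hand side has not: C5-N2 and O4-C8. No bond is gone entirely: N2-C8 drops to a single bond, and the triple bond C5-N1 is drawn double on the right-hand side. The formal charges on N1 and O4 are gone as well. The changed group sits on C5 on both sides, on an atom whose bonds change: C5-N2 and C5-N1 both end there.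

In the solvent model no structure is relaxed again: reactants and products stand as optimised in the gas phase; what is compared throughout is the electronic reaction energy at B3LYP-D3(BJ)/def2-SVP; reaction energies are ranked with their signs, the more negative being the lower, and not ranked at 1.0 kcal/mol or less apart; either member's reaction energy is a difference between the separate, relaxed molecules of the two sides: right-hand side less left-hand side.

Taken in the gas phase, the reaction energy is -44.2 kcal/mol in the bromo member's case and -40.0 kcal/mol in the hydrogen member's; the difference comes to 4.2 kcal/mol, and the lower value belongs to the bromo member.

The bromo member's reaction energy in a conductor-like polarizable continuum model of toluene amounts to -44.6 kcal/mol, the hydrogen member's to -40.2 kcal/mol, so that the bromo member lies 4.4 kcal/mol lower.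

Subtracting the bromo member's reaction energy from the hydrogen member's gives the energy of a formal exchange: the hydrogen member's reaction forwards, the bromo member's backwards.

Between the gas phase and the conductor-like model of toluene the shifts in reaction energy are -0.4 kcal/mol for the bromo member, -0.2 kcal/mol for the hydrogen member; the difference between the two changes by 0.2 kcal/mol, from +4.2 kcal/mol to +4.4 kcal/mol.

For this class the count runs over 79 pairs, which draw on 66 reactions: this change of medium shifts a reaction energy by 0.4 kcal/mol and the difference within a pair by 0.4 kcal/mol, median sizes; in eight pairs out of ten the difference changes by at most 0.8 kcal/mol; 66 pairs can be ranked in the gas phase, and in the conductor-like model of toluene the ranking is unchanged in 65, reversed in none and lost, as too close, in 1; that count includes this pair.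

For one more pair from the class, carry the difference in the gas phase over unchanged; eight times out of ten the difference in the conductor-like model of toluene lies within 0.8 kcal/mol of that; in 65 of the 66 ranked pairs the lower member stays the same; for a single reaction energy the median shift, 0.4 kcal/mol, is not above the 0.4 kcal/mol by which a difference changes; the counts compare one setting with the other and give no verdict on the continuum model.

Carried over unchanged, this pair's difference would be off by 0.2 kcal/mol, within the 0.8 kcal/mol allowed; the bromo member stays the lower member, in the gas phase and in the conductor-like model of toluene.

How often such an estimate holds was counted on some computed cases of the class; for further cases it may hold less often.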